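`C1COC([C@H:6]([CH:5]=[CH2:9])[O:3][C:8]#[N:2])O1`

Look at two bonds: N2-C9 has to form, and O3-C6 has to break. The atoms between them are the same in all five members we will meet today. N2 is joined to C8, C8 to O3, O3 to C6, C6 to C5 and C5 to C9, and the new bond N2-C9 closes the loop. At the transition state these reacting atoms form a ring of six atoms.

What happens to the other bonds of that ring? C8-O3 rises to a double bond, C6-C5 rises to a double bond, and C5-C9 drops to a single bond. N2-C8 is drawn triple in the reactant and double in the product. Here is one case written out in full, with its labels: `C1COC([C@H:6]([CH:5]=[CH2:9])[O:3][C:8]#[N:2])O1>>C1COC(/[CH:6]=[CH:5]/[CH2:9][N:2]=[C:8]=[O:3])O1`.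

What differs from member to member? Only the group on C6, and C6 is one end of the bond that breaks. So the variation stands directly on the reacting ring, on an atom that holds O3 in the reactant and is doubly bonded to C5 in the product.

You can sort the five by what you find on C6. In `[CH2:9]=[CH:5][C@H:6]([O:3][C:8]#[N:2])C1OCCO1`, C6 carries a ring carbon, and that carbon bears both oxygens of its ring. Two members carry silicon. In `[CH2:9]=[CH:5][C@H:6]([O:3][C:8]#[N:2])[Si](C)(C)C`, the trimethylsilyl member, silicon is bonded directly to C6. In `[CH2:9]=[CH:5][C@H:6](C[Si](C)(C)C)[O:3][C:8]#[N:2]`, the (trimethylsilyl)methyl member, a methylene carbon stands between C6 and silicon. The remaining two carry a six-membered ring joined to C6 through a ring carbon: `C=C[C@H](OC#N)c1ccc(C#N)cc1`, the 4-cyanophenyl member, has a cyano group on that ring, and `C=C[C@@H](OC#N)c1cccnc1`, the 3-pyridyl member, has one nitrogen in it.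

So you have three open questions. How high is the barrier for each group? Does another quantity change along with it? And what does the transition state look like?

Start with the barrier, and with the convention for every energy that comes next: the level is ωB97M-V/def2-TZVP//B3LYP-D3(BJ)/def2-SVP in the gas phase and the energies are given in electronic energy, unless something else is named; a barrier is counted from the minimum at the reactant end of the path. Set the group with the two oxygens beside the silicon group that stands one carbon away from C6: the barrier in electronic energy above the minimum at the reactant end of the path at ωB97M-V/def2-TZVP//B3LYP-D3(BJ)/def2-SVP in the gas phase for the 1,3-dioxolan-2-yl member, 18.9 kcal/mol, is higher than that for the (trimethylsilyl)methyl member, 15.4 kcal/mol. Now take the group with silicon directly on C6 and put it next to the ring with the cyano group: the barrier in electronic energy above the minimum at the reactant end of the path at ωB97M-V/def2-TZVP//B3LYP-D3(BJ)/def2-SVP in the gas phase for the trimethylsilyl member, 16.2 kcal/mol, and that for the 4-cyanophenyl member, 15.5 kcal/mol, are about the same. The one structure still open comes out with a 14.8 kcal/mol barrier in electronic energy above the minimum at the reactant end of the path at ωB97M-V/def2-TZVP//B3LYP-D3(BJ)/def2-SVP in the gas phase for the 3-pyridyl member. Across the five, the calculation has a range of 4.1 kcal/mol between the lowest and the highest value of the barrier in electronic energy above the minimum at the reactant end of the path at ωB97M-V/def2-TZVP//B3LYP-D3(BJ)/def2-SVP in the gas phase in the series.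

What about the energy of the whole step? Here are the five reaction energies: in rising order of the reaction energy in electronic energy between the minima at the two ends of the path at ωB97M-V/def2-TZVP//B3LYP-D3(BJ)/def2-SVP in the gas phase: the 4-cyanophenyl member, -29.3 kcal/mol, and the 3-pyridyl member, -29.0 kcal/mol, and the trimethylsilyl member, -28.3 kcal/mol, about the same; the 1,3-dioxolan-2-yl member, -25.7 kcal/mol, and the (trimethylsilyl)methyl member, -24.8 kcal/mol, about the same.

Now turn to the transition state itself. By bond order is meant the Wiberg bond order in the IAO basis, at B3LYP-D3(BJ)/def2-SVP. Where on the path does it stand? The transition state is early in all five members.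

Which of the two bonds has come further? Take the member with the two oxygens: N2-C9 has covered 17% of the way to its product bond order at the transition state of the 1,3-dioxolan-2-yl member, and O3-C6 has covered 59% of the way to its product bond order. For the member with the ring nitrogen, the answer reads like this: at the transition state of the 3-pyridyl member, O3-C6 is further along than N2-C9.

How evenly do the two bonds change across the five? In rising order of the synchronicity at the transition state: the 3-pyridyl member, 0.33, and the 4-cyanophenyl member, 0.33, about the same; the (trimethylsilyl)methyl member, 0.39, and the trimethylsilyl member, 0.41, and the 1,3-dioxolan-2-yl member, 0.44, about the same.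

You can also look at a single distance, the bond that breaks. For the three members without a six-membered ring on C6, the optimised structures have O3-C6 at 2.03 Å at the transition state of the 1,3-dioxolan-2-yl member, O3-C6 at 2.06 Å at the transition state of the (trimethylsilyl)methyl member and O3-C6 at 2.02 Å at the transition state of the trimethylsilyl member. The two members with that ring have O3-C6 at 1.98 Å at the transition state of the 4-cyanophenyl member and O3-C6 at 1.99 Å at the transition state of the 3-pyridyl member.

What share of the change is done at the saddle point, counting both bonds? For the silicon pair, the two forming and breaking bonds have made 38% of their change in bond order on average at the transition state of the (trimethylsilyl)methyl member, and the two forming and breaking bonds have made 36% of their change in bond order on average at the transition state of the trimethylsilyl member.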